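Look at the drawing with me: `[N:3]1(CNc2ccc(cc2)S(N)(=O)=O)CCNCC1.[CH3:2][Br:4]>>S(=O)(=O)(N)c1ccc(NC[N+:3]2([CH3:2])CCNCC2)cc1.[Br-:4]`. What sits on the reacting atoms? N3 is a ring nitrogen bearing two ring carbons and a methylene group, and that methylene joins it to a nitrogen on a benzene ring. The benzene ring carries a sulfonamide group para to that nitrogen. The ring of the substrate has six atoms, two of them nitrogens. C2 bears three hydrogens and Br4. And on the product side? N3 carries a formal positive charge, and Br4 is a bromide ion. Which bonds change? N3-C2 forms and C2-Br4 breaks. The change drawn is an SN2 attack on an alkyl halide by a tertiary amine.

How high is the barrier of this step? Which kind of energy goes into that number, and where does the count begin? Let us fix our terms: the zero is the separate molecules, in gas-phase electronic energy, except where stated. The source of both geometries and energies is the neural network potential OrbMol v2. This step has a 26.2 kcal/mol barrier above the separate molecules, in electronic energy. The barrier comes from one initial conformer.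

Now change the kind of energy. The treatment of low modes after Grimme gives each vibration an entropy between that of a harmonic oscillator and that of a free rotor, closer to the rotor the softer the vibration, while zero-point energy and enthalpy stay harmonic. In free energy (Grimme's treatment of low modes, at 298 K and 1 atm), the barrier counted from the separated molecules is 13.0 kcal/mol above its value in electronic energy. The same saddle point then carries a 39.2 kcal/mol barrier above the isolated molecules, in free energy.

And the zero of the count? You have two on offer: the two molecules apart, or the two held as one pair. From the partners' complex the electronic barrier is 2.3 kcal/mol higher than from the separate molecules. Quoted that way, this step shows a 28.5 kcal/mol barrier above the two partners' complex, in electronic energy. Beside it stands a 31.8 kcal/mol barrier above the partners' complex, in free energy. The potential mimics ωB97M-V in def2-TZVPD.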